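Bonds to make and break, read off `C[CH:8](C)[C:2](=O)[CH:5]=[N+:9]=[N-:7]>>C[CH:8](C)[CH:5]=[C:2]=O.[N:9]#[N:7]`: C8-C5 has to form, C8-C2 has to break, and C5-N9 has to break. As drawn, from left to right, this step is a Wolff rearrangement.

Now the molecules, so that I can redraw all of this later without looking anything up. The reactant `C[CH:8](C)[C:2](=O)[CH:5]=[N+:9]=[N-:7]` is a diazo ketone, an open chain with no ring anywhere. Its C2 is the carbonyl carbon: it carries the carbonyl oxygen and has two carbon neighbours, C8 and C5. C8 is the central carbon of an isopropyl group, and it bears two methyl groups and one hydrogen. C5 is the diazo carbon: it bears one hydrogen and the diazo group, with N9 attached to it and N7 at the end of the chain. As drawn, N9 has the formal plus charge and N7 the formal minus charge.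

One molecule goes in and two come out. `C[CH:8](C)[CH:5]=[C:2]=O` is a ketene and `[N:9]#[N:7]` is dinitrogen. In the ketene, C2 keeps the oxygen and has C5 as its one carbon neighbour. C5 keeps its hydrogen and now bears the isopropyl group through C8. The two methyl groups and the hydrogen on C8 stay where they are. N9 and N7 leave as one unit.

Atom by atom, then. C8 swaps C2 for C5 as its partner. C5 swaps N9 for C8. C2 goes from three neighbours to two: the oxygen and C5.

Two further bonds change as drawn, and neither of them forms or breaks. C2-C5 is single in the reactant and rises to a double bond in the ketene. N9-N7 is drawn double in the reactant and triple in dinitrogen. The carbon-oxygen bond is drawn double on both sides of the arrow. Both formal charges of the diazo group are gone in the products, which are neutral as drawn. The tally for the step: one bond forms, two break, two change order.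

Counted from the minimum at the reactant end of the path, the energies are electronic, at B3LYP-D3(BJ)/def2-SVP in the gas phase; how far a bond has come is measured by the share made of its change in Wiberg bond order from end to end of the path. The step has a barrier of 42.4 kcal/mol and a reaction energy of -23.3 kcal/mol. The saddle point has C8-C5 at 2.24 Å (bond order 0.17), C8-C2 at 1.61 Å (bond order 0.76) and C5-N9 at 2.09 Å (bond order 0.26). At the saddle point the three forming and breaking bonds have come 39% of their way on the mean; its class, 90 steps computed alike, has a median of 40%, with eight of ten from 39% to 41%: this step lies at the lower edge of that span, within a point of its end. Halved at the median of their reaction energies, -23.2 kcal/mol, these steps show a median of 40% at the saddle points of the more downhill half and of 40% in the other half: within a point of each other: in this class the two halves do not part; this step is of the more downhill half. Three classes, computed alike and ordered by their median reaction energies, each with that median and, behind it, the median of how far the bonds have come at its saddle points: a 1,3-dipolar cycloaddition of a nitrone to an alkyne, 223 steps: -43.3 kcal/mol, 31%; this step's class, 90 steps: -23.2 kcal/mol, 40%; a [2+2] cycloreversion of a beta-lactone to a ketene and a carbonyl compound, 143 steps: +25.4 kcal/mol, 62%. On a next step of this step's class allow for one point to either side of the class's median: eight of ten or more of its steps lie within that. On the same geometries the more reliable ωB97M-V/def2-TZVP gives this step a barrier of 33.9 kcal/mol and a reaction energy of -33.8 kcal/mol. At ωB97M-V/def2-TZVP the median reaction energy for this step's class would be about -33 kcal/mol in place of -23.2 kcal/mol.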